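`COc1ccccc1[Si:8](C)(C)[CH2:6][C:5]#[N:7]`

Start with what sits on the reacting atoms. Si8 carries two methyl groups and an aromatic ring, and that ring has a methoxy group on the carbon next to the one bonded to silicon. The fourth bond of Si8 goes to the methylene carbon C6. C6 is joined to the cyano carbon C5, and C5 is tied to N7 by a triple bond. N7 has no other neighbour. The reaction as drawn is `COc1ccccc1[Si:8](C)(C)[CH2:6][C:5]#[N:7]>>COc1ccccc1[Si:8](C)(C)[N:7]=[C:5]=[CH2:6]`.

The step drawn here, read from left to right, is a 1,3 shift of silicon from carbon to nitrogen in alpha-silyl nitriles.

Si8-N7 forms and Si8-C6 breaks. As drawn, C6-C5 rises to a double bond and C5-N7 goes from triple to double. The methyl groups and the ring stay on silicon in the drawn product.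

The forecaster pictured silicon bound in part to both C6 and N7 at the saddle. It reasoned that the silicon-carbon bond would have to stretch a good deal before the nitrogen could bond. The oxygen of the methoxy group might help silicon at that point and should trim the barrier somewhat. The nitrogen lone pair should pull silicon over, so the forecaster expected the Si8-N7 contact to develop ahead of the rupture of Si8-C6. The forecaster judged the product to be the less stable end, so the transition state should sit past the midpoint and resemble the product. It also expected one continuous passage over a single saddle, with no intermediate and no pause.

Now the path. What follows is electronic energy at B3LYP-D3(BJ)/def2-SVP in the gas phase, with each barrier counted from the minimum at the reactant end of the path, wherever nothing else is named. The charges are IAO charges and the bond orders are of Wiberg's kind, in the IAO basis.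

Watch Si8 and its two neighbours C6 and N7. At 1% of the stretch of the path in which the bonds change, the electronic energy at B3LYP-D3(BJ)/def2-SVP in the gas phase is 22.0 kcal/mol above the minimum at the reactant end of the path, with Si8-N7 at 3.02 Å (bond order 0.03), Si8-C6 at 1.97 Å (0.72).

Where does the transition state lie? 43% of the stretch of the path in which the bonds change lies before the transition state. Turning again to Si8-N7 and Si8-C6, at 43% of the stretch of the path in which the bonds change, the electronic energy at B3LYP-D3(BJ)/def2-SVP in the gas phase is 56.1 kcal/mol above the minimum at the reactant end of the path, with Si8-N7 at 2.36 Å (bond order 0.18), Si8-C6 at 2.45 Å (0.23).

From the point at 43% of that stretch the energy has 49.3 kcal/mol yet to fall to the minimum at the product end of the path. The calculation gives a reaction energy of 6.8 kcal/mol in electronic energy between the minima at the two ends of the path at B3LYP-D3(BJ)/def2-SVP in the gas phase.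

How high is the climb? The step carries a barrier that comes to 54.0 kcal/mol in electronic energy above the minimum at the reactant end of the path at ωB97M-V/def2-TZVP//B3LYP-D3(BJ)/def2-SVP in the gas phase. The path's own figure is a barrier that comes to 56.1 kcal/mol in electronic energy above the minimum at the reactant end of the path at B3LYP-D3(BJ)/def2-SVP in the gas phase. The blind forecast of 38.0 kcal/mol for the barrier in electronic energy above the minimum at the reactant end of the path at B3LYP-D3(BJ)/def2-SVP in the gas phase lies 18.1 kcal/mol under the calculated value.

Do Si8-C6 and Si8-N7 change together or one after the other? Si8-C6 reaches half of its change at 32% of the stretch of the path in which the bonds change, and Si8-N7 reaches half of its change at 57% of that stretch. On the sequence of the two bonds, the blind forecast that Si8-N7 would change before Si8-C6 along the path does not hold: along the path Si8-C6 changes before Si8-N7. At the transition state, Si8-C6 is further along than Si8-N7. As to where the saddle sits, the blind forecast that the transition state would be late does not hold: the two forming and breaking bonds have made 47% of their change in bond order at the transition state, on average: by that measure (under 40% early, over 60% late) it is central; where it lies on the way, in per cent of the stretch, is another measure. The blind forecast that the path would run in one stage holds: the path has a single stage.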